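Notes to self on this one. Start at the reactant end of the path, where the two partners are still as drawn and nothing has started to change. The step as drawn: `[CH:7]#[N+:8][NH-:5].CC(=O)N[CH:1]=[CH2:2]>>CC(=O)N[C@H:1]1[CH:7]=[N:8][NH:5][CH2:2]1`. The step drawn here, read from left to right, is a 1,3-dipolar cycloaddition of a nitrile imine to an alkene.

Go through the nitrile imine `[CH:7]#[N+:8][NH-:5]` atom by atom. It is a chain of three heavy atoms: C7, N8, N5. C7 carries one hydrogen and a triple bond to N8. N8 carries the formal plus charge and has no hydrogen. N5 carries the formal minus charge and one hydrogen. There is nothing else on this partner, at either end of the chain.

The alkene `CC(=O)N[CH:1]=[CH2:2]` has its double bond between C1 and C2. C2 is a bare methylene end with two hydrogens. C1 has one hydrogen and the amide nitrogen directly on it. That nitrogen carries one hydrogen and an acetyl group, so a carbonyl stands one atom away from C1, with a methyl group on the carbonyl carbon. Of the four atoms that take part in new bonds, C1 is the only one with a substituent other than hydrogen.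

Now the bonds. Two bonds form. C7-C1 joins the carbon of the nitrile imine to the substituted carbon of the alkene. N5-C2 joins the nitrogen with the formal minus charge to the methylene end. C1-C2 drops to a single bond, and C7-N8 drops to a double bond. N8-N5 is drawn single on both sides. No hydrogen moves, and no bond breaks as drawn.

The product is `CC(=O)N[C@H:1]1[CH:7]=[N:8][NH:5][CH2:2]1`, with a five-membered ring that runs C1, C7, N8, N5, C2 and back to C1. The formal charges are gone. C7 and N5 each keep their one hydrogen, C2 is a methylene between C1 and N5, and C1 keeps the amide nitrogen and is a stereocentre, drawn with one configuration.

At the saddle point the reacting atoms form a ring of five atoms. How far have C7-C1 and N5-C2 come there, and where does that place this step among others of its class?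

How far a bond has come means the share that it has made of its change in Wiberg bond order between the path's two ends; energies are electronic, at B3LYP-D3(BJ)/def2-SVP, in the gas phase, counted from the complex of the two partners. This step's barrier is 14.5 kcal/mol and its reaction energy -50.2 kcal/mol. The saddle point has C7-C1 at 2.23 Å (bond order 0.29) and N5-C2 at 2.38 Å (bond order 0.26). At the saddle point the two forming bonds have come 28% of their way on the mean; its class, 273 steps computed alike, has a median of 23%, with eight of ten from 19% to 26%: this step lies over the upper end of that span. Of these steps the half with a reaction energy of -56.0 kcal/mol or under has its saddle points at a median of 22%, the other half at 25%: in this class the bonds have come less far at the saddle points of the more downhill steps; this step is of the less downhill half. Beside two other classes computed alike, from the most downhill on, each with its median reaction energy and the median of how far the bonds have come at its saddle points: this step's class, 273 steps: -56.0 kcal/mol, 23%; a loss of carbon dioxide from a beta-lactone ([2+2] cycloreversion to an alkene), 142 steps: -14.7 kcal/mol, 59%; a Nazarov cyclisation, 34 steps: -2.8 kcal/mol, 45%. On a next step of this step's class allow for 4 points to either side of the class's median: eight of ten or more of its steps lie within that; less far the more downhill that next step is.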